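What sits at the reacting atoms, as drawn in `CC(C)(C)/[C:7](C)=[S+:1]/[O-:9].FC(F)(F)[C:8]#[CH:3]>>CC(C)(C)[C@@:7]1(C)[S:1][O:9][CH:3]=[C:8]1C(F)(F)F`? C7 carries a methyl group and a tert-butyl group, and it is double-bonded to S1, which bears O9. On the alkyne, C8 carries the trifluoromethyl group, while C3 carries a hydrogen. Two bonds form: C7-C8 and O9-C3. C7-S1 drops to a single bond, and C3-C8 drops from a triple to a double bond. The product is a ring of five atoms: C7, S1, O9, C3 and C8. The step drawn here, read from left to right, is a 1,3-dipolar cycloaddition of a sulfine (a thiocarbonyl oxide) to an alkyne.

What might the structures alone lead one to expect? The forecaster reasoned that the trifluoromethyl group should lower the unoccupied orbital of the alkyne, and that this would favour interaction with the oxygen end of the dipole. It thought that C7 would have to go from planar to tetrahedral beside its alkyl groups, and that this should cost energy. The forecaster judged that a sulfine would be a comparatively poor dipole. For the overall balance, the forecaster argued that gaining two new single bonds, one of them to oxygen, should be strongly favourable. It assumed that the weak sulfur-oxygen single bond and the load at C7 would temper that gain.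

What has to be fixed before any number means anything? The level is ωB97M-V/def2-TZVP//B3LYP-D3(BJ)/def2-SVP in the gas phase and the energies are given in electronic energy, unless something else is named; a barrier is counted from the separated molecules. On those terms the calculation gives a 19.9 kcal/mol barrier in electronic energy above the separated molecules at ωB97M-V/def2-TZVP//B3LYP-D3(BJ)/def2-SVP in the gas phase. The blind forecast of 20.0 kcal/mol for the barrier in electronic energy above the separated molecules at ωB97M-V/def2-TZVP//B3LYP-D3(BJ)/def2-SVP in the gas phase was 0.1 kcal/mol too high, which counts as a hit.

But is a bare electronic energy the barrier that a molecule meets? Vibrations are the next thing to ask about, and they bring a 21.2 kcal/mol barrier in electronic energy with zero-point energy above the separated molecules at ωB97M-V/def2-TZVP//B3LYP-D3(BJ)/def2-SVP in the gas phase. Thermal terms then yield a 20.5 kcal/mol barrier in enthalpy above the separated molecules at ωB97M-V/def2-TZVP//B3LYP-D3(BJ)/def2-SVP in the gas phase. The sceptic's next question concerns free energy, where the saddle point comes out with a 34.5 kcal/mol barrier in free energy (harmonic, 1 atm) above the separated molecules at ωB97M-V/def2-TZVP//B3LYP-D3(BJ)/def2-SVP in the gas phase.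

Can the softest vibrations be trusted as harmonic? The treatment after Grimme places each vibration's entropy between that of a harmonic oscillator and that of a free rotor, the softer the vibration the closer to the rotor, while zero-point energy and enthalpy stay harmonic. That treatment yields a 34.9 kcal/mol barrier in free energy (low modes after Grimme, 1 atm) above the separated molecules at ωB97M-V/def2-TZVP//B3LYP-D3(BJ)/def2-SVP in the gas phase.

What of the standard state? The harmonic treatment then gives a 32.6 kcal/mol barrier in free energy (harmonic, 1 M) above the separated molecules at ωB97M-V/def2-TZVP//B3LYP-D3(BJ)/def2-SVP in the gas phase. The treatment after Grimme gives a 33.0 kcal/mol barrier in free energy (low modes after Grimme, 1 M) above the separated molecules at ωB97M-V/def2-TZVP//B3LYP-D3(BJ)/def2-SVP in the gas phase.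

Where does the step lead? The path ends with a reaction energy of -47.7 kcal/mol in electronic energy between the minima at the two ends of the path at ωB97M-V/def2-TZVP//B3LYP-D3(BJ)/def2-SVP in the gas phase. The geometry level alone has a reaction energy of -56.8 kcal/mol in electronic energy between the minima at the two ends of the path at B3LYP-D3(BJ)/def2-SVP in the gas phase. The calculation finds a reaction energy of -54.0 kcal/mol in electronic energy between the separate, relaxed molecules of the two sides at ωB97M-V/def2-TZVP//B3LYP-D3(BJ)/def2-SVP in the gas phase. The blind forecast of -38.0 kcal/mol for the reaction energy in electronic energy between the separate, relaxed molecules of the two sides at ωB97M-V/def2-TZVP//B3LYP-D3(BJ)/def2-SVP in the gas phase was 16.0 kcal/mol too high.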